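Look first at what sits on the atoms that matter, and keep the drawing in front of you: `CC[C:3](=[O:9])[CH-:5][N+:8]#[C:1]C(C)(C)C>>CC[c:3]1[o:9][c:1](C(C)(C)C)[n:8][cH:5]1`. On the left, C1 carries a tert-butyl group and is triply bonded to N8, which has a formal plus charge. N8 is joined to C5, a carbon with one hydrogen and a formal minus charge. Next to C5 stands C3, the carbonyl carbon, with its ethyl group and its double bond to O9.

The step drawn here, read from left to right, is a ring closure of a C-acyl nitrile ylide to an oxazole.

So which bonds have to change? You have an open chain on the left and a five-membered ring on the right. Follow the atoms round and you see what closes it: C1-O9 forms, the one new bond in the drawing. Nothing breaks outright. Write the ring with localised double bonds and the rest is a shift along the chain: C3-O9 drops to a single bond, C5-C3 rises to a double bond, and the triple bond C1-N8 drops to a double bond. Note the groups again: the tert-butyl group sits on C1, one end of the new bond, and the ethyl group sits on C3, right next to the other end, O9.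

What do you want to know? How far apart are C1 and O9 at the transition state, how much of the new bond exists there, and what has happened to the bonds along the chain?

Take the distance. The calculation finds a C1-O9 distance of 2.55 Å at the transition state, and then a C1-O9 distance of 1.36 Å at the product end of the path. Charges are IAO charges and bond orders are Wiberg bond orders in the IAO basis, at B3LYP-D3(BJ)/def2-SVP. How much bonding does that distance carry? The structure has a C1-O9 bond order of 0.16 at the transition state, and C1-O9 has made 9% of its change in bond order. And the bonds along the chain? Here you read a C5-C3 bond order of 1.22, a C1-N8 bond order of 2.22 and a C3-O9 bond order of 1.62.

Does charge build up on the two atoms that meet? On the carbon end you have a charge of 0.05 e on C1 at the reactant end of the path and a charge of 0.15 e on C1 at the transition state. On the oxygen end you have a charge of -0.47 e on O9 at the reactant end of the path and a charge of -0.50 e on O9 at the transition state.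

Where does this put the crossing point between reactant and product? This is an early transition state.

Now the energy, and you need the convention for it. Energies are given in free energy (harmonic, 1 M) at ωB97M-V/def2-TZVP//B3LYP-D3(BJ)/def2-SVP in the gas phase and a barrier is counted from the minimum at the reactant end of the path, unless something else is named. How high is the climb? This ring closure has a barrier that comes to 1.8 kcal/mol in free energy (harmonic, 1 M) above the minimum at the reactant end of the path at ωB97M-V/def2-TZVP//B3LYP-D3(BJ)/def2-SVP in the gas phase. And where does the step end? The path closes with a reaction energy of -43.3 kcal/mol in free energy (harmonic, 1 M) between the minima at the two ends of the path at ωB97M-V/def2-TZVP//B3LYP-D3(BJ)/def2-SVP in the gas phase.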